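What the forecaster had before it were the two drawn reactants, the drawn product, the bonds that change and the shape asked about; the energies, lengths and bond orders of the calculation were hidden from it. The reaction is `CO[c:7]1o[cH:8][cH:6][cH:4]1.O=C[C:2](Cl)=[CH2:5]>>CO[C@@:7]12O[C@@H:8]([CH:6]=[CH:4]1)[C@@:2](Cl)(C=O)[CH2:5]2`. For the naming that follows, partner A is `CO[c:7]1[cH:4][cH:6][cH:8]o1`, which bears C4, C6, C7 and C8, and partner B is `[CH2:5]=[C:2](Cl)C=O`, which bears C2 and C5. Partner A is a five-membered ring with one ring oxygen, and it bears a methoxy group on C7. In partner B the carbon C2 carries a chlorine atom and an aldehyde group, while C5 is a methylene end. The new bonds C7-C5 and C8-C2 form, and the product is a bicycle bridged by the former ring oxygen. The sought transition state is endo, with the aldehyde carbonyl s-cis to the C2-C5 double bond, and its reacting atoms form a ring of six.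

The forecaster reasoned that the ring partner would have to give up its cyclic delocalisation, which should raise the barrier. It thought that the methoxy group on one side and the aldehyde and chlorine on the other should lower the barrier again. The forecaster judged C8 to be the richest carbon and C5 the poorest, so that the pairing asked about would not be the best one and should add some cost. From that balance the forecaster guessed its barrier. On the geometry, the forecaster argued that C5 should bind the more tightly of the two acceptor carbons, since it thought C5 the electrophilic end and free of substituents. The forecaster expected the other contact to stay wider, since C2 would have to approach while carrying two groups. It expected the saddle point to lie midway along the path.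

The geometry comes up for inspection before anything else. The optimised saddle point has C7-C5 at 1.93 Å at the transition state; the forecast of 2.12 Å for C7-C5 was 0.19 Å too long. Its companion bond stands as C8-C2 at 2.39 Å, and here the forecast of 2.48 Å for C8-C2 was 0.09 Å too long, which counts as a hit. The vibrational analysis of this structure yields a single imaginary frequency of 469i cm-1, and of the stretching of the two forming bonds in the imaginary mode, C7-C5 makes up 73%.

How far each bond has come is a question for bond orders, and by bond order is meant the Wiberg bond order in the IAO basis, at B3LYP-D3(BJ)/def2-SVP. By that count, C7-C5 has made 56% of its change in bond order at the transition state, whereas C8-C2 has made 29% of its change in bond order. Across the pair, the two forming bonds have made 42% of their change in bond order on average. On the place of the saddle point along the path, the blind forecast that the transition state would be central holds: the transition state is central.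

The energies remain, and a convention is needed for them: barriers are counted from the separated molecules; unless something else is named they are given in electronic energy, in the gas phase, at ωB97M-V/def2-TZVP//B3LYP-D3(BJ)/def2-SVP. An analysis of the two fragments frozen in their saddle-point shapes is available at the level of the geometry. In it, the 23.0 kcal/mol of electronic energy to distort partner A, the 14.1 kcal/mol of electronic energy to distort partner B and the electronic interaction energy of -25.6 kcal/mol between them add up to the barrier of 11.5 kcal/mol in electronic energy above the separated molecules at B3LYP-D3(BJ)/def2-SVP in the gas phase. For the overall change from reactants to bicycle the calculation gives a reaction energy of -16.7 kcal/mol in electronic energy between the separate, relaxed molecules of the two sides at ωB97M-V/def2-TZVP//B3LYP-D3(BJ)/def2-SVP in the gas phase. The climb itself comes out as a barrier of 16.1 kcal/mol in electronic energy above the separated molecules at ωB97M-V/def2-TZVP//B3LYP-D3(BJ)/def2-SVP in the gas phase. The blind forecast of 15.0 kcal/mol for the barrier in electronic energy above the separated molecules at ωB97M-V/def2-TZVP//B3LYP-D3(BJ)/def2-SVP in the gas phase was 1.1 kcal/mol too low, which counts as a hit.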